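The forecaster could see the two drawn structures, the list of bonds that change, and the level and medium of the calculation; it could see no energy, no distance and no bond order. The reactant is `N/[C:8](=[N:6]/O)[CH2:3]O`. In it C8 carries an amino group, is doubly bonded to N6, and is singly bonded to C3, the carbon of a hydroxymethyl group; N6 bears a hydroxyl group. The product is `[NH2+]=[C-:8][N:6](O)[CH2:3]O`. Here C3 is attached to N6, and C8 is drawn with a formal negative charge beside a positively charged nitrogen, with only two neighbours left. Two bonds change: C3-N6 forms and C3-C8 breaks. The hydroxymethyl carbon thus moves from one atom to its neighbour, and the three reacting atoms make up a ring of three atoms at the transition state.

From these structures the forecaster reasoned toward the position of the saddle point. It mistakenly took the product's divalent carbon to be supported only by the adjacent amino nitrogen, though N6 also has a lone pair to donate, and thought that the product should lie high above the reactant. The forecaster concluded that the transition state should therefore look like the product, and it expected a late transition state. On the geometry, the forecaster pictured C3 bridging C8 and N6. It expected the old bond to C8 to be largely broken, and it expected the new bond to N6 to be close to its final length. On the energy, the forecaster argued that giving up a carbon-carbon single bond and a carbon-nitrogen double bond while creating a carbene-type carbon should be very costly. It thought that a primary alkyl carbon should migrate poorly, and that its hydroxyl substituent would offer no assistance to the bridging arrangement; the second point is probably mistaken, since an oxygen lone pair can stabilise the migrating carbon. The forecaster assumed that the amino group on C8 would help somewhat by donating into the emerging empty orbital. The barrier was expected to exceed those of ordinary organic rearrangements.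

The geometry comes before the energy. The migrating carbon starts with a C3-C8 distance of 1.52 Å at the reactant end of the path, and the optimised saddle point has a C3-C8 distance of 2.09 Å at the transition state. For this breaking bond, the forecast of 1.95 Å for C3-C8 came out 0.14 Å too short, which counts as a hit. The other side of the three-atom ring is the bond that closes onto nitrogen. Its final value in the calculation is a C3-N6 distance of 1.45 Å at the product end of the path, while the saddle point shows a C3-N6 distance of 2.16 Å at the transition state. The forecast of 1.75 Å for C3-N6 came out 0.41 Å too short.

Distances alone do not say how much bonding is present, and bond orders take up that question; charges are IAO charges and bond orders are Wiberg bond orders in the IAO basis, at B3LYP-D3(BJ)/def2-SVP. The saddle point carries a bond order of 0.38 for C3-C8 at the transition state and a bond order of 0.33 for C3-N6. Set against the two ends of the path, C3-C8 has covered 63% of the way to its product bond order, and C3-N6 has covered 32% of the way to its product bond order. In the calculation, C3-C8 is further along than C3-N6 at the transition state, and the two changes give a synchronicity of 0.68 at the transition state. As a single measure of position, on average the two forming and breaking bonds stand at 48% of their change in bond order at the transition state. With regard to where the saddle point lies, the blind forecast that the transition state would be late does not hold: the transition state is central.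

The charges on the three ring atoms can be followed between the same two points. C8 goes from a charge of 0.22 e on C8 at the reactant end of the path to a charge of -0.13 e on C8 at the transition state. For the migrating carbon the computed values are a charge of -0.07 e on C3 at the reactant end of the path and a charge of 0.02 e on C3 at the transition state. The receiving nitrogen has a charge of -0.22 e on N6 at the reactant end of the path and a charge of -0.11 e on N6 at the transition state.

What remains is the energy. As a convention, energies are given in electronic energy at ωB97M-V/def2-TZVP//B3LYP-D3(BJ)/def2-SVP in the gas phase, unless something else is named, and a barrier is counted from the minimum at the reactant end of the path. According to the computed profile, the path runs in one stage. The product minimum is reached with a reaction energy of 30.1 kcal/mol in electronic energy between the minima at the two ends of the path at ωB97M-V/def2-TZVP//B3LYP-D3(BJ)/def2-SVP in the gas phase. Across three functionals, the barrier in electronic energy above the minimum at the reactant end of the path in the gas phase, always with the saddle point and the minima on both sides as optimised at B3LYP-D3(BJ)/def2-SVP, comes to 81.8 kcal/mol at B3LYP-D3(BJ)/def2-SVP, 82.8 kcal/mol at M06-2X/def2-TZVP and 81.9 kcal/mol at ωB97M-V/def2-TZVP. On the height of the saddle point, the blind forecast of 68.0 kcal/mol for the barrier in electronic energy above the minimum at the reactant end of the path at ωB97M-V/def2-TZVP//B3LYP-D3(BJ)/def2-SVP in the gas phase came out 13.9 kcal/mol too low.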